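Student: How far apart do two kinds of calculation put the barrier of this step, does the step go with its class, and what do I allow for on a next step of the class?

Tutor: Take the drawing as it stands, `O=[C:3](C[CH:4](O)[CH:1]=O)[OH:2]>>O=[C:3]1C[CH:4]1O.O=[CH:1][OH:2]`: C3 is the carbon of a carboxylic acid group, with O2 as its hydroxyl oxygen, C1 is an aldehyde carbon at the end of the chain, and C4, bonded to C1 and to a methylene group, bears a hydroxyl group and one hydrogen. The steps classed with this one are steps that start from one molecule, taken from two public data sets and computed anew; they share one pattern of bonds with it: a carbon-carbon bond forms, a carbon-oxygen bond forms, a carbon-carbon bond breaks and a carbon-oxygen bond breaks. The class takes in which changing bonds share an atom and leaves out all else in a structure; in size the members go up to 10 non-hydrogen atoms.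

The reactant is one open chain of four carbons, and its methylene group links C3 to C4. C4-C1 breaks, which takes the aldehyde carbon off the chain. C3-O2 breaks, which takes the hydroxyl oxygen off the acid carbon. C4-C3 forms, and C1-O2 forms. At the saddle point, C1, C4, C3 and O2 form a ring of four atoms. New in `O=[C:3]1C[CH:4]1O` is a three-membered carbon ring made of C3, C4 and the methylene carbon: it is a cyclopropanone with C3 as its ketone carbon and the hydroxyl group on C4. The other product, `O=[CH:1][OH:2]`, is formic acid, in which C1 bears O2 as its hydroxyl oxygen.

On geometries from B3LYP-D3(BJ)/def2-SVP throughout: electronic energies in the gas phase, with barriers from the minimum at the reactant end of the path. From M06-2X/def2-TZVP to ωB97M-V/def2-TZVP this step's barrier goes from 98.9 kcal/mol to 99.8 kcal/mol: by +0.9 kcal/mol. Eight of ten of the 95 steps of its class computed alike show a move between -2.8 kcal/mol and -0.1 kcal/mol, with a median of -1.0 kcal/mol: this step lies over the upper end of that span. The class's median move, -1.0 kcal/mol, is smaller than the allowance, so it is the allowance that counts; the barrier at ωB97M-V/def2-TZVP of a next step computed alike is estimated by its barrier at M06-2X/def2-TZVP with the class's median added, give or take 1.8 kcal/mol: of the steps counted, eight of ten or more bear that out. Taken as it is, this step's barrier at M06-2X/def2-TZVP misses the one at ωB97M-V/def2-TZVP by 0.9 kcal/mol; with the median added it reads 97.9 kcal/mol and misses by 1.9 kcal/mol: outside the allowance; for this one step adding the median widens the miss. This step is one of the 95 steps counted.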